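What does the rearrangement `FC(F)(F)O[C:3]([S:6][CH2:5][CH:1]=[CH2:7])=[CH2:8]>>FC(F)(F)O[C:3](=[S:6])[CH2:8][CH2:7][CH:1]=[CH2:5]` do to its bonds, and what barrier does it carry?

The bond to be made is C8-C7 and the bond to be broken is S6-C5. Both lie along one chain of the reactant. C3 carries three partners: the oxygen of the trifluoromethoxy group, the sulfur S6 through a single bond, and the methylene carbon C8 through a double bond. S6 carries the allyl group at its methylene carbon C5; C5 is joined to C1, and C1 is joined by a double bond to the methylene end C7. Read along the chain, the atoms run C8, C3, S6, C5, C1, C7, and its two ends are the carbons that join.

The remaining bonds of the chain must change as well. On the sulfur side, C8-C3 drops to a single bond and C3-S6 rises to a double bond. On the allyl side, C1-C7 drops to a single bond and C5-C1 rises to a double bond. One bond forms, one breaks and four change order, all in the same step. At the saddle point the reacting atoms form a ring of six atoms, a chair.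

The product is an open chain: C3 bears S6 as a thiocarbonyl sulfur, keeps the trifluoromethoxy group, and is joined through C8 to C7. C7 is joined to C1, and C1 ends the chain in a double bond to the methylene carbon C5. The oxygen of the trifluoromethoxy group and its three fluorines take part in no bond change as drawn. The allyl group has thus moved from sulfur to carbon: it is tied through C5 in the reactant and through C7 in the product.

Energies are electronic, at B3LYP-D3(BJ)/def2-SVP; the barrier is counted from the minimum at the reactant end of the path; each number in a solvent rests on single points at the gas-phase geometries and is set against the gas phase; 0.5 kcal/mol or less counts as about the same. The calculation finds a barrier of 17.5 kcal/mol in the gas phase for this step. For acetonitrile, the conductor-like model lowers the barrier by 1.0 kcal/mol; SMD lowers it by 1.4 kcal/mol. For toluene, the conductor-like model lowers the barrier by 0.5 kcal/mol; SMD lowers it by 0.8 kcal/mol: the first counts as about the same as in the gas phase. Acetonitrile and toluene leave the barrier about where the other does, 0.5 kcal/mol apart, both in the conductor-like model. By charge is meant the IAO charge. The labelled atoms are C8, C3, S6, C5, C1 and C7 as drawn, and at them C8-C7 forms, S6-C5 breaks, C3-S6 and C5-C1 rise to double bonds, and C8-C3 and C1-C7 drop to single bonds. Signs aside, the labelled atoms bear 0.35 e less charge at the transition state than at the reactant end of the path. Take 100 steps computed alike whose labelled atoms bear over 0.10 e less charge, signs aside, at the transition state: acetonitrile in the conductor-like model lowers the barrier in 31 of them, leaves it about the same in 36 and raises it in 33; this step is among the 31 with the lower barrier; in SMD acetonitrile lowers this step's barrier.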